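How high is the barrier for swinging this amide around its central bond? That's the question for today, so I start from the drawing.

`Cc1oc(C)[n:1]c1[C:3]([NH:4][c:8]1c([N:2]2CCC(N)CC2)c(-c2cc(Cl)cc(Cl)c2)cn[cH:6]1)=[O:5]`

The motion is a rotation about the carbon-nitrogen bond of an N-aryl amide. No bond forms or breaks here, and the drawing stays the same at both ends of the motion, which leaves the whole story in the arrangement around C3-N4. On the carbonyl side, C3 carries O5 and a dimethyloxazole ring, and the ring nitrogen N1 sits beside the ring carbon attached to C3. On the other side, N4 carries H4 and C8, a carbon of a pyridine ring. The neighbour of C8 on one flank is C6, which bears only hydrogen. On the other flank, the ring carbon holds N2, the nitrogen of a piperidine with an amino group at its far end, and the next ring carbon along holds a dichlorophenyl group.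

Coordinates and energies were taken from the neural network potential OrbMol v2. The drawing leaves a lot open, and these are my questions. Which group faces O5 at each end? Does N4 keep its bonds in one plane during the turn? Does C3-N4 stretch, and does C3-O5 respond? How far does H4 stand from N1 and from N2 along the way? Does the pyridine ring stay put, and how much does the whole turn cost?

Orientation first. Before the turn C8 stands on the side of O5, and after the turn H4 does. At the transition state the dihedral angle O5-C3-N4-H4 comes to 112°; it is about 180° before the turn and about 0° after the turn. The dihedral angle O5-C3-N4-C8 is about -5° before the turn, -125° in the transition structure and about -175° after the turn. At the saddle point both groups on N4 lean away from O5, one on each face of the carbonyl plane.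

Now the bonds and the geometry at the nitrogen. C3-N4 moves from 1.36 Å before the turn to 1.44 Å at the transition state and to 1.36 Å after the turn. Before the turn C3-O5 is 1.22 Å, at the saddle point 1.20 Å, after the turn 1.22 Å. The angle sum at N4 is 360° before the turn, about 335° in the transition structure and 360° after the turn.

Next, the neighbours of H4. At the saddle point H4···N1 is 2.8 Å; it is 2.3 Å before the turn and 4.0 Å after the turn. H4···N2 is 2.2 Å before the turn, 2.2 Å at the saddle and 3.3 Å after the turn.

The pyridine ring has its own part to play. A turn about N4-C8 comes with the motion. The tilt about N4-C8, counted from flat, goes from about 10° before the turn to about 40° in the transition structure and to about 80° after the turn.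

Finally, the energies. Counting starts at the starting minimum, in gas-phase electronic energy, save where noted. The climb costs a 17.6 kcal/mol barrier in electronic energy. The path was traced from one starting conformer. Counted from the start, the final form is 5.1 kcal/mol higher in electronic energy. That leaves 12.5 kcal/mol in electronic energy for the reverse step. The potential was trained to match ωB97M-V in def2-TZVPD. Adding thermal terms gives a free energy barrier of 17.1 kcal/mol at 298 K (low modes after Grimme). In free energy at 298 K, the end minus the start is 5.3 kcal/mol. Just one of the two ways over the top was followed.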